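What number is "the barrier" of the step `CC/[C:7]([CH:5]=[CH2:8])=[CH:9]/[CH:4]=[C:2]=O>>CC[C:7]1=[CH:5][CH2:8][C:2](=O)[CH:4]=[CH:9]1`, and how many correct numbers can one saddle point carry?

One new bond has to be made, C2-C8, joining the ketene carbon to the methylene end of the vinyl group, and no bond breaks outright as drawn. C4-C9 rises to a double bond and C7-C5 rises to a double bond. C2-C4, C9-C7 and C5-C8 each drop to a single bond. The oxygen stays on C2 and the ethyl group stays on C7. As drawn, from left to right, this step is a six-electron ring closure of a dienylketene to a cyclohexa-2,4-dienone.

Three questions are open. How high is the saddle point of this step? Does that height depend on the kind of energy quoted? From which minimum does the count start?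

The convention comes before any value: the level is ωB97M-V/def2-TZVP//B3LYP-D3(BJ)/def2-SVP in the gas phase and the energies are given in electronic energy, unless something else is named; a barrier is counted from the reactant at its lowest located minimum. Bare electronic energy is the natural start, and the calculation places the saddle point at a 13.5 kcal/mol barrier in electronic energy above the reactant at its lowest located minimum at ωB97M-V/def2-TZVP//B3LYP-D3(BJ)/def2-SVP in the gas phase.

Now each kind of energy in turn. With zero-point energy included, the computed value is a 13.2 kcal/mol barrier in electronic energy with zero-point energy above the reactant at its lowest located minimum at ωB97M-V/def2-TZVP//B3LYP-D3(BJ)/def2-SVP in the gas phase. Going from electronic energy to electronic energy with zero-point energy at B3LYP-D3(BJ)/def2-SVP in the gas phase moves the barrier, counted from the reactant at its lowest located minimum, by 0.3 kcal/mol, which counts as about the same. The next kind is enthalpy, where the saddle point stands at a 12.5 kcal/mol barrier in enthalpy above the reactant at its lowest located minimum at ωB97M-V/def2-TZVP//B3LYP-D3(BJ)/def2-SVP in the gas phase. Going from electronic energy to enthalpy at B3LYP-D3(BJ)/def2-SVP in the gas phase lowers the barrier, counted from the reactant at its lowest located minimum, by 1.1 kcal/mol.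

The next quantity is the difference between the saddle point and the starting minimum at a stated temperature and standard state, and it is the quantity that enters the rate constant of a step. The harmonic treatment gives a 14.2 kcal/mol barrier in free energy (harmonic, 1 atm) above the reactant at its lowest located minimum at ωB97M-V/def2-TZVP//B3LYP-D3(BJ)/def2-SVP in the gas phase. Going from electronic energy to free energy (harmonic, 1 atm) at B3LYP-D3(BJ)/def2-SVP in the gas phase moves the barrier, counted from the reactant at its lowest located minimum, by 0.7 kcal/mol, which counts as about the same. Treating the low modes after Grimme gives a 14.2 kcal/mol barrier in free energy (low modes after Grimme, 1 atm) above the reactant at its lowest located minimum at ωB97M-V/def2-TZVP//B3LYP-D3(BJ)/def2-SVP in the gas phase. The standard state is the remaining setting. With the harmonic treatment, the other standard state gives a 14.2 kcal/mol barrier in free energy (harmonic, 1 M) above the reactant at its lowest located minimum at ωB97M-V/def2-TZVP//B3LYP-D3(BJ)/def2-SVP in the gas phase. With the low modes after Grimme, it gives a 14.2 kcal/mol barrier in free energy (low modes after Grimme, 1 M) above the reactant at its lowest located minimum at ωB97M-V/def2-TZVP//B3LYP-D3(BJ)/def2-SVP in the gas phase.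

That leaves the starting point of the count. All the values so far begin at the lowest minimum of the reactant, and the path of this step begins at a minimum of its own. Seen from that end of the path, the climb is a 10.8 kcal/mol barrier in electronic energy above the minimum at the reactant end of the path at ωB97M-V/def2-TZVP//B3LYP-D3(BJ)/def2-SVP in the gas phase.

Where does the step lead? The step has a reaction energy of -30.2 kcal/mol in electronic energy between the minima at the two ends of the path at ωB97M-V/def2-TZVP//B3LYP-D3(BJ)/def2-SVP in the gas phase. The geometry method gives a reaction energy of -29.9 kcal/mol in electronic energy between the minima at the two ends of the path at B3LYP-D3(BJ)/def2-SVP in the gas phase.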